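Flanking the moving bond are a difluorophenyl ring and a pyrazole ring whose neighbouring carbon carries an imine arm. Here is the molecule:

`[cH:9]1[c:3]([c:1](cc(c1)F)[F:6])-[c:4]1[c:8]([cH:2]n([n:7]1)-c1ccc(cc1)C(O)=O)/[CH:5]=[N:11]/N1CCN(C)CC1`

The moving part is C4-C3, with C4 in the five-membered ring and C3 in the six-membered ring. The arm runs from C8 through C5 to N11 and on into a piperazine ring capped by a methyl group, while a carboxyphenyl ring hangs off the far ring nitrogen. Of the four atoms beside the axis, C1 bears a fluorine, C9 bears a hydrogen, C8 bears an alkene or imine carbon and N7 is bare. What happens here is a turn about the bond between two aromatic rings, through the plane. In the flat form C8 lines up with C9, and N7 with C1. Behind the coordinates and energies stands a neural network potential, OrbMol v2.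

The forecaster studied this passage and saw H9 pointing at the C8 side, where it met C5 and its hydrogen. That contact was judged moderate, eased by the wide outward angles of the five-membered ring and by the imine arm's freedom to turn or splay as the rings crossed the plane. F6 facing N7 brought no crowding, the forecaster reasoned, yet the lone pairs on fluorine and nitrogen repelled each other, a real but modest penalty partly offset by the conjugation gained in the coplanar form. This was taken as the easier passage, as the other pushed fluorine into the imine arm. The forecaster therefore settled on a low barrier, built from the hydrogen-to-imine contact plus the lone pair repulsion, less the conjugation gain. At the start the rings were pictured as clearly twisted, balancing conjugation against both contacts, with the carboxyphenyl and piperazine groups too remote to matter.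

Now the calculation. The potential stands in for ωB97M-V/def2-TZVPD. Geometry comes first in these notes. The twist of one ring against the other moves from about 60° through 3° in the transition state to about 60°. On the twist at the start the forecaster offered 47°, which is about 13° too narrow. At the saddle point the torsion angle C8-C4-C3-C1 comes to 175°. Next, the contacts. Where C8 passes C9, N11···H9 closes to 2.08 Å in the transition structure. On the edge where N7 faces C1, the closest contact at the saddle point is N7···F6 at 2.59 Å. The group joined through C5-C8 turns as well. C4-C3 keeps the value 1.48 Å from start to end. At the transition state the angle C4-C3-C1 comes to 123°; it is 122° before the turn and 121° after the turn.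

Energies finish the story. Gas-phase electronic energy is meant, counted from the starting form, except where stated. The calculation puts the climb at a barrier of 5.0 kcal/mol in electronic energy. A single initial conformer underlies the barrier. On the barrier in electronic energy the forecaster gave 4.2 kcal/mol, which is 0.8 kcal/mol too low. Thermal corrections turn that into a free energy barrier of 6.4 kcal/mol at 298 K (low modes treated after Grimme). The end minus the start comes to 0.3 kcal/mol in electronic energy, and the two count as level. The free energy of the step at 298 K comes to 0.8 kcal/mol. A second flat form, C8 beside C1, was left out.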